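`CC(C)C[C:7]1=[CH:3][C@@H:9](C)[O:5][C:2](=O)[CH2:4]1`

C4-C2 and C9-O5 are the two bonds that have to break, and no pair of atoms that stands apart on the left is joined by a bond on the right: `CC(C)C[C:7]1=[CH:3][C@@H:9](C)[O:5][C:2](=O)[CH2:4]1>>CC(C)C[C:7](/[CH:3]=[CH:9]/C)=[CH2:4].O=[C:2]=[O:5]`.

The step drawn here, read from left to right, is a retro-hetero-Diels-Alder loss of carbon dioxide from a 3,6-dihydro-2-pyranone to a diene.

What is the molecule on the left? It is `CC(C)C[C:7]1=[CH:3][C@@H:9](C)[O:5][C:2](=O)[CH2:4]1`, a single molecule with one six-membered ring, and that ring holds one oxygen atom. The ring runs C7, C3, C9, O5, C2, C4.

What stands on the right? Two molecules: the diene `C=C(/C=C/C)CC(C)C` and carbon dioxide, `O=C=O`.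

Where do the atoms of carbon dioxide come from? C2 is the carbonyl carbon of the ring's ester group, and O5 is the ring oxygen bonded to it. With C4-C2 and C9-O5 gone, these atoms and the carbonyl oxygen make up the new molecule, and O5-C2 rises to a double bond.

What becomes of the four carbons that remain? They are the chain of the diene, with C4 as its methylene end. C4-C7 rises to a double bond, C3-C9 rises to a double bond, and C7-C3 drops to a single bond.

What sits at these carbons? An isobutyl group stands on C7 and a methyl group on C9. C9 is a stereocentre on the left; on the right, the C3-C9 double bond is drawn trans.

Throughout this class one molecule becomes two; the geometries, the harmonic frequencies and the energies all come from one level, B3LYP-D3(BJ)/def2-SVP in the gas phase; each reaction energy is the difference between the separate, relaxed molecules of the two sides: what the product side has, less what the reactant side has; each species counts as an ideal gas at 1 atm, 298.15 K.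

A correction of -14.6 kcal/mol leads from this step's reaction energy of 4.3 kcal/mol in electronic energy to -10.3 kcal/mol in free energy.

The entropy term alone comes to -12.2 kcal/mol: two molecules move and turn freely where one did, and what was vibration is now free motion; beside the entropy term stands -2.4 kcal/mol of zero-point energy and thermal enthalpy.

Over all 8,144 computed steps in which one molecule becomes two, whatever their class, none larger than 24 non-hydrogen atoms, around a median of -15.1 kcal/mol, four in five of the corrections lie from -17.1 kcal/mol to -13.3 kcal/mol; without a class to go by, the estimate is the electronic reaction energy less 15.1 kcal/mol, give or take 2.0 kcal/mol. The margin is too narrow for some kinds of splitting, though, which take off about 18 kcal/mol.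

In this one class 492 steps are counted: median correction -14.5 kcal/mol, four fifths of them between -15.2 kcal/mol and -13.7 kcal/mol; the step told here stands inside that range.

To estimate the reaction energy in free energy of a further step of this class, take 14.5 kcal/mol off its electronic reaction energy and allow 0.8 kcal/mol, as far as that range reaches from the median; what the margin covers is the correction's spread, not the error of a reaction energy.

On this step, by the count of molecules alone, 4.3 kcal/mol less 15.1 kcal/mol gives -10.8 kcal/mol, 0.5 kcal/mol from the computed -10.3 kcal/mol: inside the count's margin of 2.0 kcal/mol.

By the class's rule the estimate is 4.3 kcal/mol less 14.5 kcal/mol, or -10.2 kcal/mol: a gap of 0.1 kcal/mol to the computed -10.3 kcal/mol, inside that rule's margin of 0.8 kcal/mol; the nearer estimate is the class's.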